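Bonds to make and break in `[CH2:2]=[O+:3][O-:6].C[N:8](C)/[CH:1]=[CH:5]/C=O>>C[N:8](C)[C@@H:1]1[CH2:2][O:3][O:6][C@H:5]1C=O`: C2-C1 and O6-C5 are new on the product side, and no atom pair bonded on the left comes apart. The step drawn here, read from left to right, is a 1,3-dipolar cycloaddition of a carbonyl oxide to an alkene. On the left, `[CH2:2]=[O+:3][O-:6]` is the three-atom partner: C2 is a methylene end, doubly bonded to O3, which carries the positive charge, and O6 is the terminal oxygen with the negative charge. The other molecule, `C[N:8](C)/[CH:1]=[CH:5]/C=O`, is the alkene, with one hydrogen on each of C1 and C5. C1 also carries a dimethylamino group through N8, and C5 carries a formyl group; note that these two groups stand trans across the double bond as drawn. On the right, `C[N:8](C)[C@@H:1]1[CH2:2][O:3][O:6][C@H:5]1C=O` is a single neutral molecule built on a five-membered ring with two adjacent oxygens. Its ring runs C1, C2, O3, O6, C5. C2-O3 drops to a single bond. C1-C5 drops to a single bond as well. Both formal charges are gone. C1 and C5 are now stereocentres, each drawn with a defined configuration. Both levels are run on one set of geometries, from B3LYP-D3(BJ)/def2-SVP; by reaction energy is meant the difference between the separate, relaxed molecules of the two sides; all energies are electronic energies in the gas phase. This step's reaction energy reads -43.3 kcal/mol at B3LYP/def2-SVP and -49.4 kcal/mol at B3LYP-D3(BJ)/def2-SVP: the reaction energy shifts by -6.1 kcal/mol. Over 241 counted steps of this class, shifts run from -6.5 kcal/mol to -4.5 kcal/mol in eight cases of ten, with a median of -5.2 kcal/mol; among those counted, this step lies inside that span. On a further step of the class, the estimate of the reaction energy at B3LYP-D3(BJ)/def2-SVP is the value at B3LYP/def2-SVP less 5.2 kcal/mol, allowing 1.3 kcal/mol (how far that span reaches from its median); what the margin covers is the shift's spread among the counted steps, not the error of either level. Applied to this step, the rule turns -43.3 kcal/mol into -48.5 kcal/mol (less 5.2 kcal/mol); the calculation at B3LYP-D3(BJ)/def2-SVP has -49.4 kcal/mol; the difference, 0.9 kcal/mol, is inside the margin.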